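The reaction as drawn, `C=CC[N+:5](=[CH2:1])[O-:6].C/[CH:9]=[CH:7]/[N+](=O)[O-]>>C=CC[N:5]1[CH2:1][C@H:9](C)[C@@H:7]([N+](=O)[O-])[O:6]1`, puts a methyl group on C9 and a nitro group on C7, the two ends of one double bond, and an allyl group on N5, the central atom of the other partner. As drawn, from left to right, this step is a 1,3-dipolar cycloaddition of a nitrone to an alkene.

The nitrone is `C=CC[N+:5](=[CH2:1])[O-:6]`. N5 carries a formal positive charge and is double-bonded to C1, a methylene end with two hydrogens and no other group. O6 is attached to N5 by a single bond and carries a formal negative charge. The allyl group holds a carbon-carbon double bond of its own, and that bond is drawn unchanged in the product. The alkene partner is `C/[CH:9]=[CH:7]/[N+](=O)[O-]`, drawn trans across C9-C7. Each of C9 and C7 bears one hydrogen besides its group, and the nitro group is drawn unchanged in the product, with its own pair of formal charges.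

Two bonds form in this step: C1-C9 joins the methylene end of the nitrone to the methyl-bearing carbon, and O6-C7 joins the oxygen to the nitro-bearing carbon. C1-N5 drops to a single bond, and C9-C7 drops to a single bond. N5-O6 is drawn as a single bond on both sides of the arrow. The transition state is the exo one, and at that saddle point the reacting atoms form a ring of five atoms.

The product `C=CC[N:5]1[CH2:1][C@H:9](C)[C@@H:7]([N+](=O)[O-])[O:6]1` has a new ring of five atoms, closed by the two new bonds. N5 and O6 are now neutral, and C9 and C7 are now stereocentres, with the configuration as drawn.

Electronic energies in the gas phase, barriers from the separated molecules; both levels on geometries from B3LYP-D3(BJ)/def2-SVP. 2.8 kcal/mol at B3LYP-D3(BJ)/def2-SVP, 9.2 kcal/mol at ωB97M-V/def2-TZVP: this step's barrier moves by +6.4 kcal/mol between the two. Eight of ten of the 299 steps of its class computed alike show a move between +4.1 kcal/mol and +6.8 kcal/mol, with a median of +5.3 kcal/mol: this step lies inside that span. What to allow for on a next step of this class computed alike: 1.5 kcal/mol around the barrier at B3LYP-D3(BJ)/def2-SVP with the class's median added, as in eight of ten or more of these steps. Tried on this step: 8.1 kcal/mol expected, 9.2 kcal/mol found at ωB97M-V/def2-TZVP: off by 1.1 kcal/mol, inside the allowance.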